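How high is the barrier for this step, and how much does that number depend on the level of theory?

In `CO[C:2](=[O:1])[CH-:8][N+:7]#[C:3]c1ccccc1Cl>>CO[c:2]1[o:1][c:3](-c2ccccc2Cl)[n:7][cH:8]1`, the bond to make is C3-O1, and no bond breaks as drawn. Let us read the structures slowly. C3 carries the chlorophenyl ring and is bonded to N7, which bears the formal positive charge. C8 bears the formal negative charge and links N7 to C2, the ester carbon, which also keeps its methoxy group. O1 is the carbonyl oxygen on C2. Joining O1 to C3 closes a five-membered ring made of O1, C2, C8, N7 and C3. Around that ring, C8-C2 gains double-bond character. C3-N7 is drawn as a triple bond in the reactant and as a ring bond in the product, and C2-O1 goes from a carbonyl double bond to a ring bond.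

As drawn, from left to right, this step is a ring closure of a C-acyl nitrile ylide to an oxazole.

The saddle point and the minima on both sides were optimised at B3LYP-D3(BJ)/def2-SVP, and every other level is a single point on those structures. That leaves three things to ask. How high is the barrier? What does each change of level do to it? What is the reaction energy? Unless something else is named, barriers are counted from the reactant at its lowest located minimum and given in electronic energy, in the gas phase, at B3LYP-D3(BJ)/def2-SVP.

Let us begin with the changes of level. Two other levels share their functional's name with the geometry's own level, and we take those to start. In electronic energy in the gas phase, the change from B3LYP-D3(BJ)/def2-SVP to B3LYP/6-31G(d)//B3LYP-D3(BJ)/def2-SVP moves the barrier, counted from the reactant at its lowest located minimum, by 0.5 kcal/mol: the two values count as about the same (this shift includes the effect of dropping the dispersion correction). Next, in electronic energy in the gas phase, the change from B3LYP-D3(BJ)/def2-SVP to B3LYP-D3(BJ)/def2-TZVP//B3LYP-D3(BJ)/def2-SVP moves the barrier, counted from the reactant at its lowest located minimum, by 0.4 kcal/mol: the two values count as about the same. With a further functional in play, in electronic energy in the gas phase, the change from B3LYP-D3(BJ)/def2-SVP to M06-2X/6-311+G(d,p)//B3LYP-D3(BJ)/def2-SVP raises the barrier, counted from the reactant at its lowest located minimum, by 1.2 kcal/mol. The last functional comes with two basis sets. With the first of them, in electronic energy in the gas phase, the change from B3LYP-D3(BJ)/def2-SVP to ωB97X-D/6-311+G(d,p)//B3LYP-D3(BJ)/def2-SVP moves the barrier, counted from the reactant at its lowest located minimum, by 0.9 kcal/mol: the two values count as about the same. With the second, in electronic energy in the gas phase, the change from B3LYP-D3(BJ)/def2-SVP to ωB97X-D/def2-TZVP//B3LYP-D3(BJ)/def2-SVP raises the barrier, counted from the reactant at its lowest located minimum, by 1.1 kcal/mol.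

Now you can have the barriers themselves, in that same order of levels. With the saddle point and the minima on both sides kept as optimised at B3LYP-D3(BJ)/def2-SVP, the barrier in electronic energy above the reactant at its lowest located minimum in the gas phase comes to 7.2 kcal/mol at B3LYP-D3(BJ)/def2-SVP, 7.7 kcal/mol at B3LYP/6-31G(d), 7.6 kcal/mol at B3LYP-D3(BJ)/def2-TZVP, 8.4 kcal/mol at M06-2X/6-311+G(d,p), 8.1 kcal/mol at ωB97X-D/6-311+G(d,p) and 8.3 kcal/mol at ωB97X-D/def2-TZVP.

The third question concerns the two ends of the path, and we keep the same order. The calculation starts with a reaction energy that comes to -20.4 kcal/mol between the reactant and the product, each at its lowest located minimum, in electronic energy at B3LYP-D3(BJ)/def2-SVP in the gas phase. Beside it stands a reaction energy that comes to -20.2 kcal/mol between the reactant and the product, each at its lowest located minimum, in electronic energy at B3LYP/6-31G(d)//B3LYP-D3(BJ)/def2-SVP in the gas phase. Then there is a reaction energy that comes to -17.3 kcal/mol between the reactant and the product, each at its lowest located minimum, in electronic energy at B3LYP-D3(BJ)/def2-TZVP//B3LYP-D3(BJ)/def2-SVP in the gas phase. The next functional brings a reaction energy that comes to -25.5 kcal/mol between the reactant and the product, each at its lowest located minimum, in electronic energy at M06-2X/6-311+G(d,p)//B3LYP-D3(BJ)/def2-SVP in the gas phase. The last functional offers a reaction energy that comes to -23.5 kcal/mol between the reactant and the product, each at its lowest located minimum, in electronic energy at ωB97X-D/6-311+G(d,p)//B3LYP-D3(BJ)/def2-SVP in the gas phase. With its second basis set, the computed result is a reaction energy that comes to -24.0 kcal/mol between the reactant and the product, each at its lowest located minimum, in electronic energy at ωB97X-D/def2-TZVP//B3LYP-D3(BJ)/def2-SVP in the gas phase.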